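Notes for later, one nitrone pair. Start with what the drawing gives: `CC(C)(C)[N+:1](=[CH2:2])[O-:6].O=C[CH:3]=[CH2:4]>>CC(C)(C)[N:1]1[CH2:2][CH2:4][C@@H:3](C=O)[O:6]1`. The nitrone `CC(C)(C)[N+:1](=[CH2:2])[O-:6]` has a tert-butyl group on N1, C2 is a bare methylene end, and O6 carries the formal negative charge. Its partner `O=C[CH:3]=[CH2:4]` has a formyl group on C3, and C4 is the other methylene end. C2-C4 forms and O6-C3 forms, which closes a ring of five atoms in `CC(C)(C)[N:1]1[CH2:2][CH2:4][C@@H:3](C=O)[O:6]1`. C2-N1 drops to a single bond, and C4-C3 drops to a single bond.

The other member swaps one group: the nitrone is `c1ccc([N+:1](=[CH2:2])[O-:6])cc1`, with phenyl on N1, and the product is `O=C[C@H:3]1[CH2:4][CH2:2][N:1](c2ccccc2)[O:6]1`. N1 gains no new bond here. It sits next to C2 and next to O6, and each of those gains one. So the change stands one atom away from both new bonds.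

From the structures alone, the filled orbital of the nitrone would be expected to donate into the empty orbital of the partner. The forecaster reasoned that anything raising that filled orbital should bring the barrier down. The forecaster expected the phenyl ring to delocalize the nitrone and lower that orbital. It expected further that N1 would pyramidalize on the way and give up part of the conjugation. The forecaster argued that the tert-butyl group would raise the orbital and would have no conjugation to give up. The forecaster concluded that the tert-butyl member would have the lower barrier, and it guessed a size for the gap.

Unless the sentence names something else, read every energy as electronic energy at ωB97M-V/def2-TZVP on geometries from B3LYP-D3(BJ)/def2-SVP in the gas phase and every barrier as measured from the separated molecules. On the order of the two barriers, the blind forecast that the tert-butyl member would have the lower barrier does not hold: the barrier in electronic energy above the separated molecules at ωB97M-V/def2-TZVP//B3LYP-D3(BJ)/def2-SVP in the gas phase for the phenyl member, 4.8 kcal/mol, is lower than that for the tert-butyl member, 8.0 kcal/mol. The blind forecast of 2.5 kcal/mol for the gap by which the tert-butyl member would lie below the other, both barriers taken in electronic energy above the separated molecules at ωB97M-V/def2-TZVP//B3LYP-D3(BJ)/def2-SVP in the gas phase, came out 5.7 kcal/mol too large. Between the two members, the barrier in electronic energy above the separated molecules at ωB97M-V/def2-TZVP//B3LYP-D3(BJ)/def2-SVP in the gas phase of the tert-butyl member lies 3.2 kcal/mol above that of the phenyl member.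

Now the transition states. The bond orders are of Wiberg's kind, in the IAO basis, at B3LYP-D3(BJ)/def2-SVP. The group on N1 stands next to C2. The bond to ask about now is C2-C4. The share of its change in bond order that C2-C4 has made at the transition state of the phenyl member, 42%, is smaller than that at the transition state of the tert-butyl member, 49%. Then O6-C3, the bond at the other neighbour of N1. At the transition state of the tert-butyl member, O6-C3 is less advanced than C2-C4. At the transition state of the phenyl member, O6-C3 is less advanced than C2-C4. Along the path, the transition state is early in both members. Looking at the pair side by side, the two members are about the same in the mean share of their change in bond order that the two forming bonds have made, the share of its change in bond order that O6-C3 has made and the synchronicity, all at the transition state.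

Then where the step ends: the reaction energy in electronic energy between the separate, relaxed molecules of the two sides at ωB97M-V/def2-TZVP//B3LYP-D3(BJ)/def2-SVP in the gas phase for the phenyl member, -37.3 kcal/mol, is lower than that for the tert-butyl member, -33.7 kcal/mol. One closing pair of numbers for the notebook: the barrier in electronic energy above the separated molecules at B3LYP-D3(BJ)/def2-SVP in the gas phase for the tert-butyl member, 1.2 kcal/mol, is higher than that for the phenyl member, -2.2 kcal/mol.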